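How close can a forecast made from the bare structures come to the calculation on this step?

Let us begin with what the forecaster could see, and what it could not. It had the structures, the bonds that change, the level, the medium and the question, and it had no number of the calculation. The reaction as drawn is `[CH3:6][OH:9].COC(=O)CC(C)(C)[CH:3]=[O:4]>>[CH2:6]=[O:9].COC(=O)CC(C)(C)[CH2:3][OH:4]`. As drawn, from left to right, this step is an uncatalysed transfer of two hydrogens from an alcohol to a carbonyl group. Partner A is `[CH3:6][OH:9]`, which bears H9, C6, H6 and O9, and partner B is `COC(=O)CC(C)(C)[CH:3]=[O:4]`, which bears C3 and O4.

Read the drawing with me, atom by atom. C6 carries H6 and O9 in partner A, and O9 carries H9. The carbonyl group of partner B is made of C3 and O4. H6 leaves C6 and bonds to C3, while H9 leaves O9 and bonds to O4. That makes two bonds that form and two that break. C6-O9 rises to a double bond, and C3-O4 drops to a single bond. The ester group and the two methyl groups of partner B hold none of the bonds that change.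

Here is what the forecaster thought. The forecaster reasoned that a transfer with no metal or acid to organise it should be costly. It thought that H6 would have to pass between two carbons set apart. Partial charges should build on both oxygens during that passage. The forecaster judged partner A a poor donor of a hydride-like hydrogen and expected the step to be somewhat uphill. The forecaster argued that this should push the transition state toward the product side and add to the barrier. From all this the forecaster concluded that the transition state would be central. For the geometry the forecaster pictured H9 closer to O4 than to O9 at the transition state. It expected H6-C6 to be clearly stretched there. It guessed a length for each of these two bonds and a figure for the barrier.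

Now we turn to the calculation, one result at a time. Barriers are counted from the complex of the two partners; unless something else is named they are given in free energy (low modes after Grimme, 1 M), in the gas phase, at M06-2X/def2-TZVP//B3LYP-D3(BJ)/def2-SVP. The orbitals of the two partners come next, and there are two ways to pair them. The gap from the HOMO of partner B to the LUMO of partner A at B3LYP-D3(BJ)/def2-SVP, 8.3 eV, is larger than the gap from the HOMO of partner A to the LUMO of partner B at B3LYP-D3(BJ)/def2-SVP, 6.6 eV. Then ask what each partner pays to take on its shape at the saddle point. The electronic distortion energy of partner A at B3LYP-D3(BJ)/def2-SVP in the gas phase, 48.7 kcal/mol, is larger than that of partner B, 17.5 kcal/mol. Against that bill stands the contact between the two distorted partners, and the 48.7 kcal/mol of electronic energy to distort partner A, the 17.5 kcal/mol of electronic energy to distort partner B and the electronic interaction energy of -48.1 kcal/mol between them add up to the barrier of 18.1 kcal/mol in electronic energy above the separated molecules at B3LYP-D3(BJ)/def2-SVP in the gas phase. For the step as a whole, the calculation gives a barrier in free energy (low modes after Grimme, 1 M) above the complex of the two partners at M06-2X/def2-TZVP//B3LYP-D3(BJ)/def2-SVP in the gas phase that comes to 35.1 kcal/mol. The blind forecast of 44.0 kcal/mol for the barrier in free energy (low modes after Grimme, 1 M) above the complex of the two partners at M06-2X/def2-TZVP//B3LYP-D3(BJ)/def2-SVP in the gas phase was 8.9 kcal/mol too high.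

Let us go to the bonds, and take H9 between the two oxygens. At the start it sits on O9, and the path takes it from O9-H9 at 0.97 Å at the reactant end of the path to O9-H9 at 1.20 Å at the transition state. The new bond ends at H9-O4 at 0.97 Å at the product end of the path, and the saddle point has H9-O4 at 1.18 Å at the transition state. The forecast of 1.15 Å for H9-O4 was 0.03 Å too short, which counts as a hit.

H6 makes the other crossing, between the two carbons. The bond it leaves starts at H6-C6 at 1.11 Å at the reactant end of the path, and the saddle point has H6-C6 at 1.35 Å at the transition state. The forecast of 1.40 Å for H6-C6 was 0.05 Å too long, which counts as a hit. On the receiving carbon the saddle point has H6-C3 at 1.34 Å, on its way to H6-C3 at 1.10 Å at the product end of the path.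

One more kind of number is worth a look. The charges are IAO charges and the bond orders are of Wiberg's kind, in the IAO basis, at B3LYP-D3(BJ)/def2-SVP. For the two bonds that form, the bond order of H6-C3 at the transition state, 0.47, and that of H9-O4, 0.45, are about the same. For the two that break, the bond order of H6-C6 at the transition state, 0.47, and that of O9-H9, 0.42, are about the same. Among the carbon-oxygen bonds we find C6-O9 with a bond order of 1.33 at the transition state and C3-O4 with a bond order of 1.30. Charge moves between the partners as well: partner A has given up 0.21 e of charge at the transition state, and partner B has taken up 0.21 e of charge at the transition state.

Now the path as a whole. The path runs in one stage, and along the path O9-H9 and H6-C6 change together. The four forming and breaking bonds have made 51% of their change in bond order on average at the transition state, and the structure has a synchronicity of 0.99 at the transition state. The blind forecast that the transition state would be central holds: the transition state is central.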